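Which bond closes first when these two molecules combine, and how high is the climb?

Good question, so let us take it slowly and begin with the drawing: `C[C:2](=[O:6])/[CH:4]=[CH:8]/C(F)(F)F.CO/[CH:5]=[CH:1]\C>>CO[C@H:5]1[O:6][C:2](C)=[CH:4][C@@H:8](C(F)(F)F)[C@H:1]1C`. In the heterodiene `C[C:2](=[O:6])/[CH:4]=[CH:8]/C(F)(F)F`, C2 carries a methyl group and the carbonyl oxygen O6. C4 links C2 to C8, and C8 carries the trifluoromethyl group. In the alkene `CO/[CH:5]=[CH:1]\C`, C5 carries a methoxy group and C1 carries a methyl group. The step drawn here, read from left to right, is a hetero-Diels-Alder reaction of a heterodiene with an alkene.

Now compare the two sides of the drawing. Two bonds form, C8-C1 and O6-C5. C4-C2 rises to a double bond. C8-C4, C2-O6 and C1-C5 each drop to a single bond. The product `CO[C@H:5]1[O:6][C:2](C)=[CH:4][C@@H:8](C(F)(F)F)[C@H:1]1C` holds a ring of six atoms, and that ring runs through O6, C2, C4, C8, C1 and C5.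

What would one predict from these structures alone? The forecaster reasoned that the carbonyl and the trifluoromethyl group would make C8 electrophilic, and that the methoxy group would make C1 nucleophilic. C8-C1 should therefore carry the real charge transfer and change before O6-C5. The forecaster expected a strongly polarised path with a single stage, one transition state and no intermediate. The forecaster judged that the transition state would be central. The forecaster inferred a figure for the barrier from the pairing of an electron-poor diene with an electron-rich dienophile.

Now we can follow the reaction along its path. What follows is electronic energy at B3LYP-D3(BJ)/def2-SVP in the gas phase, with each barrier counted from the complex of the two partners, wherever nothing else is named. The bond orders are of Wiberg's kind, in the IAO basis.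

On the climb, look at C8 and C1, then at O6 and C5: 25% into the stretch of the path in which the bonds change, the electronic energy at B3LYP-D3(BJ)/def2-SVP in the gas phase stands at 13.8 kcal/mol above the complex of the two partners; C8-C1 is 2.27 Å long (bond order 0.23), O6-C5 is 2.56 Å long (0.07).

Where does the transition state lie? The transition state comes at 42% of the stretch of the path in which the bonds change. At the transition state, O6-C5 is less advanced than C8-C1. The blind forecast that the transition state would be central does not hold: at the transition state the two forming bonds stand, on average, at 35% of their change in bond order; under 40% counts as early and over 60% as late, so it is early; the per cent of the stretch measures something else, the place on the way.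

Do the two bonds change together or one after the other? The blind forecast that C8-C1 would change before O6-C5 along the path holds: along the path C8-C1 changes before O6-C5. For C8-C1 the midpoint can be placed exactly: C8-C1 is half changed at 41% of the stretch of the path in which the bonds change. The other bond has its own midpoint: O6-C5 is half changed at 69% of that stretch.

How high is the barrier? With the geometry kept, the calculation arrives at a barrier that comes to 22.7 kcal/mol in electronic energy above the complex of the two partners at ωB97M-V/def2-TZVP//B3LYP-D3(BJ)/def2-SVP in the gas phase. The path itself carries a barrier that comes to 17.4 kcal/mol in electronic energy above the complex of the two partners at B3LYP-D3(BJ)/def2-SVP in the gas phase. The blind forecast of 14.0 kcal/mol for the barrier in electronic energy above the complex of the two partners at B3LYP-D3(BJ)/def2-SVP in the gas phase came out 3.4 kcal/mol too low.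

The blind forecast that the path would run in one stage holds: the path has a single stage.

Past the transition state, the atoms to watch are O6 and C5, along with C8 and C1: 97% into the stretch of the path in which the bonds change, the electronic energy at B3LYP-D3(BJ)/def2-SVP in the gas phase stands at 12.0 kcal/mol below the complex of the two partners; C8-C1 is 1.56 Å long (bond order 0.95), O6-C5 is 1.62 Å long (0.78). The path goes on beyond the point at 97% of that stretch: the energy there is still 15.3 kcal/mol above the minimum at the product end of the path. The calculation closes with a reaction energy of -27.3 kcal/mol in electronic energy between the minima at the two ends of the path at B3LYP-D3(BJ)/def2-SVP in the gas phase.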